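`C[C:4]#[N+:7][O-:6].c1csc([CH:9]=[O:5])c1`

Question: what does putting a methyl group in place of the hydrogen on C4 do to the barrier and to the transition state of the step drawn below?

The bonds change in a ring of five atoms, C4, N7, O6, C9 and O5, drawn here for the methyl member: `C[C:4]#[N+:7][O-:6].c1csc([CH:9]=[O:5])c1>>C[C:4]1=[N:7][O:6][C@H:9](c2cccs2)[O:5]1`. C4 is triply bonded to N7 in the reactant, O6 is the terminal oxygen on N7, and C9 is the aldehyde carbon, doubly bonded to O5 and carrying the thiophene ring. C4-O5 forms, O6-C9 forms, and O5-C9 drops to a single bond. The group that varies stands directly on C4, an atom that gains a bond: it is hydrogen in `C#[N+][O-]` and methyl in `CC#[N+][O-]`, while the aldehyde `O=Cc1cccs1` is the same in both members.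

The answer has to settle these points. How high is the barrier in each member? What happens at C4 and at O5, the two ends of the new bond on the changed carbon? What happens at O6-C9, the bond across the ring from C4? Where does the step end?

Here the level is ωB97M-V/def2-TZVP//B3LYP-D3(BJ)/def2-SVP in the gas phase, energies are told in electronic energy and a barrier is measured from the separated molecules, save where something else is named. The calculation finds that going from the hydrogen member to the methyl member lowers the barrier in electronic energy above the separated molecules at ωB97M-V/def2-TZVP//B3LYP-D3(BJ)/def2-SVP in the gas phase by 4.2 kcal/mol, from 17.4 kcal/mol to 13.2 kcal/mol.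

Now the transition state of each member. The bond orders are of Wiberg's kind, in the IAO basis and the charges are IAO charges, at B3LYP-D3(BJ)/def2-SVP. Looking at the two saddle points, the transition state is early in both members. The bond to take up is C4-O5, on the carbon that bears the group, and then O6-C9. Side by side, the two members are about the same in the share of its change in bond order that C4-O5 has made, the share of its change in bond order that O6-C9 has made, the charge on O6 and the charge on C9, all at the transition state. Within the methyl member alone, at the transition state of the methyl member, C4-O5 and O6-C9 are about equally far along.

What differs sits at the two ends of C4-O5. At the carbon bearing the group, the charge on C4 at the transition state of the hydrogen member, -0.01 e, is more negative than that at the transition state of the methyl member, 0.18 e. At its oxygen partner in that bond, the charge on O5 at the transition state of the hydrogen member, -0.39 e, is more positive than that at the transition state of the methyl member, -0.43 e.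

The step ends in the five-membered ring of `C[C:4]1=[N:7][O:6][C@H:9](c2cccs2)[O:5]1` and of `[CH:4]1=[N:7][O:6][C@@H:9](c2cccs2)[O:5]1`, with C4 doubly bonded to N7 and O5-C9 a single bond. For these products, the calculation has it that the reaction energy in electronic energy between the separate, relaxed molecules of the two sides at ωB97M-V/def2-TZVP//B3LYP-D3(BJ)/def2-SVP in the gas phase for the hydrogen member, -34.2 kcal/mol, is higher than that for the methyl member, -36.6 kcal/mol. Back at the barrier, in a second computed comparison, the barrier in electronic energy above the separated molecules at B3LYP-D3(BJ)/def2-SVP in the gas phase for the hydrogen member, 14.5 kcal/mol, is higher than that for the methyl member, 11.2 kcal/mol.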